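The forecaster saw the structures, the bonds that change, the level, the medium and the question asked; it saw no number of the calculation. The step as drawn is `C/[CH:5]=[C:3](C(F)(F)F)/[CH:9]=[CH:8]\[CH3:6]>>C[CH2:5]/[C:3](C(F)(F)F)=[CH:9]\[CH:8]=[CH2:6]`. As drawn, from left to right, this step is a [1,5]-sigmatropic hydrogen shift.

What the drawing offers can be read directly. The reactant holds a chain of five carbons: C6, C8, C9, C3 and C5. C6 is a methyl carbon that carries H6 and is joined to C8. C8 and C9 share a double bond, C9 is joined to C3 by a single bond, and C3 and C5 share a double bond. C3 bears the trifluoromethyl group, and C5 bears a methyl group. The drawing requires that H6-C6 breaks and H6-C5 forms. In the same step C6-C8 rises to a double bond, C8-C9 drops to a single bond, C9-C3 rises to a double bond and C3-C5 drops to a single bond. On the product side C6 is a methylene end and C5 is a saturated carbon. What the drawing leaves open is the height of the barrier, the lengths of the two partial bonds to H6 at the saddle point, and the place of that point along the path.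

The forecaster reasoned that H6 would be only partly bonded to both carbons at the saddle point. It expected the chain to be partly delocalized over five carbons at that same point. The forecaster inferred an intrinsic barrier for the shift from that picture. The forecaster reasoned that the trifluoromethyl group on C3 would matter only slightly, since that carbon would exchange no hydrogen. It judged that the group would raise the barrier marginally, since the group should stiffen the inner carbon C3 and withdraw density from the two ends sharing the hydrogen. For the geometry, the forecaster pictured H6 roughly midway between C6 and C5 in a nearly symmetric array. The forecaster reasoned that the forming H6-C5 bond would be marginally shorter than a symmetric value, since C5 would be the more substituted of the two carbons. The breaking H6-C6 bond should be marginally longer than that value. The forecaster concluded that the transition state would be central.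

The calculation takes up these questions one at a time, and the energy comes first. What follows is electronic energy at ωB97M-V/def2-TZVP on geometries from B3LYP-D3(BJ)/def2-SVP in the gas phase, with each barrier counted from the reactant at its lowest located minimum, wherever nothing else is named. For this shift the calculation gives a barrier of 37.6 kcal/mol above the reactant at its lowest located minimum, in electronic energy at ωB97M-V/def2-TZVP//B3LYP-D3(BJ)/def2-SVP in the gas phase. The blind forecast of 34.0 kcal/mol for the barrier in electronic energy above the reactant at its lowest located minimum at ωB97M-V/def2-TZVP//B3LYP-D3(BJ)/def2-SVP in the gas phase turned out 3.6 kcal/mol too low. The step as a whole carries a reaction energy that comes to -2.6 kcal/mol between the reactant and the product, each at its lowest located minimum, in electronic energy at ωB97M-V/def2-TZVP//B3LYP-D3(BJ)/def2-SVP in the gas phase.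

The geometry of the transfer is the next matter. The path runs from H6-C6 measuring 1.10 Å at the reactant end of the path to H6-C5 measuring 1.10 Å at the product end of the path. The optimised saddle-point structure has H6-C5 measuring 1.43 Å at the transition state. The forecast of 1.40 Å for H6-C5 turned out 0.03 Å too short, which counts as a hit. On the side of the carbon giving up the hydrogen, the same structure has H6-C6 measuring 1.43 Å. The forecast of 1.43 Å for H6-C6 turned out exactly right, which counts as a hit.

Lengths describe only the positions of the atoms, so the bonding at the saddle point deserves a separate look. Charges are IAO charges and bond orders are Wiberg bond orders in the IAO basis, at B3LYP-D3(BJ)/def2-SVP. The two bonds to H6 stand at an H6-C5 bond order of 0.46 at the transition state and an H6-C6 bond order of 0.46. The C6 end of the chain shows a C6-C8 bond order of 1.39 and a C8-C9 bond order of 1.46. The C5 end shows a C9-C3 bond order of 1.42 and a C3-C5 bond order of 1.32.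

Each charge is best read beside the value of the same atom in the reactant. For the migrating hydrogen the calculation has H6 with a charge of 0.14 e at the reactant end of the path and H6 with a charge of 0.14 e at the transition state. The carbon giving up the hydrogen appears as C6 with a charge of -0.39 e at the reactant end of the path and as C6 with a charge of -0.33 e at the transition state. The receiving carbon appears as C5 with a charge of -0.09 e at the reactant end of the path and as C5 with a charge of -0.17 e at the transition state.

There remains the question of where the saddle point lies along the path. H6-C5 has made 49% of its change in bond order, and H6-C6 has made 52% of its change in bond order. The two forming and breaking bonds have made 50% of their change in bond order on average. H6-C6 and H6-C5 are about equally far along at the transition state. Along the path the bonds change in one stage, and along the path H6-C6 and H6-C5 change together. The blind forecast that the transition state would be central holds: the saddle point is central.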